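The pentafluorophenyl member is `Cl[C:5]#[N+:4][N-:9]c1ccccc1.Fc1c(F)c(F)c([C:2]#[CH:8])c(F)c1F>>Fc1c(F)c(F)c(-[c:2]2[n:9](-c3ccccc3)[n:4][c:5](Cl)[cH:8]2)c(F)c1F`, and the oxazol-2-yl member is `Cl[C:5]#[N+:4][N-:9]c1ccccc1.c1coc([C:2]#[CH:8])n1>>Cl[c:5]1[n:4][n:9](-c2ccccc2)[c:2](-c2ncco2)[cH:8]1`.

One class holds both reactions shown: taken from left to right as drawn, either one is a 1,3-dipolar cycloaddition of a nitrile imine to an alkyne.

One group separates the two: the pentafluorophenyl member has a pentafluorophenyl ring on C2, and the oxazol-2-yl member has an oxazol-2-yl ring on C2. Each ring is bonded to C2 through a ring carbon; in the oxazol-2-yl ring, that carbon stands between the oxygen and the nitrogen.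

The left-hand side of each reaction holds two separate molecules. One is the nitrile imine, a chain of C5, N4 and N9, with chlorine on C5, phenyl on N9, a formal plus charge on N4 and a formal minus charge on N9. The other is the alkyne, with C2 triple-bonded to C8 and a hydrogen on C8. The right-hand side holds one molecule, with a five-membered ring of C2, N9, N4, C5 and C8 and no formal charges.

Two bonds are new, C5-C8 and N9-C2, and each joins the two left-hand molecules. No pair of bonded atoms comes apart. C5-N4 and C8-C2 are triple on the left-hand side and double in the ring on the right-hand side.

The changed group sits directly on C2 on both sides: on an alkyne carbon on the left-hand side, and on the right-hand side on the ring carbon that N9 has bonded to.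

The four numbers rest on the structures optimised at B3LYP-D3(BJ)/def2-SVP; for both members the reaction energy is taken between the separate, relaxed molecules of the two sides, right-hand side less left-hand side; the reaction energies compared are electronic ones, for the gas phase; lower means further towards the negative; at 1.0 kcal/mol or less apart, two reaction energies are too close to call.

The reaction energies at B3LYP-D3(BJ)/def2-SVP are -112.4 kcal/mol (the pentafluorophenyl member) and -113.7 kcal/mol (the oxazol-2-yl member): a difference of 1.3 kcal/mol, and the oxazol-2-yl member lies lower.

For the reaction energy at B3LYP-D3(BJ)/def2-TZVP the calculation returns -104.0 kcal/mol for the pentafluorophenyl member and -105.5 kcal/mol for the oxazol-2-yl member: a difference of 1.5 kcal/mol, and the oxazol-2-yl member lies lower.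

The difference, the oxazol-2-yl member's reaction energy less the pentafluorophenyl member's, is what a formal exchange would cost or give: the oxazol-2-yl member's reaction forwards together with the pentafluorophenyl member's backwards.

The step from B3LYP-D3(BJ)/def2-SVP to B3LYP-D3(BJ)/def2-TZVP changes the reaction energy of the pentafluorophenyl member by +8.4 kcal/mol and that of the oxazol-2-yl member by +8.2 kcal/mol; that takes the difference from -1.3 kcal/mol to -1.5 kcal/mol: a change of 0.2 kcal/mol.

Within the class (190 counted pairs from 199 reactions), the median sizes are 8.5 kcal/mol for the shift of a reaction energy and 0.5 kcal/mol for the change of a difference; in eight pairs out of ten the change stays at 0.8 kcal/mol or less; ranking is possible at B3LYP-D3(BJ)/def2-SVP for 136 pairs: at B3LYP-D3(BJ)/def2-TZVP the ranking comes out the same in 128, opposite in none, too close to call in 8; this pair was itself counted for the class.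

Looking ahead to the next pair of this class, no correction is applied: the difference at B3LYP-D3(BJ)/def2-SVP is taken over at B3LYP-D3(BJ)/def2-TZVP, and eight times out of ten that misses by 0.8 kcal/mol or less; the lower member stays the lower in 128 of 136 pairs that can be ranked; a difference changes by 0.5 kcal/mol in the median, a reaction energy on its own shifts by 8.5 kcal/mol: at least twice as much; whether either level is right in itself, these counts do not say.

Carried over unchanged, this pair's difference would be off by 0.2 kcal/mol, within the 0.8 kcal/mol allowed; the oxazol-2-yl member stays the lower member, at B3LYP-D3(BJ)/def2-SVP and at B3LYP-D3(BJ)/def2-TZVP.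

How often such an estimate holds was counted on some computed cases of the class; for further cases it may hold less often.

On the same geometries the more reliable ωB97M-V/def2-TZVP gives reaction energies of -116.6 kcal/mol for the pentafluorophenyl member and -117.4 kcal/mol for the oxazol-2-yl member.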